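`C[N+:6](C)([O-:9])[CH2:8]/[CH:4]=[CH:7]/c1ccc(C#N)cc1`

Two methyl groups sit on N6, and a benzene ring with a cyano group at its para position sits on C7, in the step as drawn: `C[N+:6](C)([O-:9])[CH2:8]/[CH:4]=[CH:7]/c1ccc(C#N)cc1>>C[N:6](C)[O:9][C@@H:7](c1ccc(C#N)cc1)[CH:4]=[CH2:8]`. As drawn, from left to right, this step is a [2,3]-Meisenheimer rearrangement of an allylic amine oxide.

On the left-hand side I see one molecule, neutral overall, with two formal charges in it: N6 is the plus end and O9, bonded only to N6, is the minus end. N6 has four bonds: to the two methyl carbons, to O9 and to C8. C8 is a methylene carbon bonded to C4, a carbon with one hydrogen. C4 is double-bonded to C7, and C7 carries one hydrogen and the ring. The double bond is drawn trans, with C8 and the ring on opposite sides. Reading along the chain, the atoms run O9, N6, C8, C4, C7, and the two ends of that chain are the atoms that end up joined.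

The right-hand side is also one molecule, this time with no formal charges. N6 is a neutral nitrogen with three bonds, one of them to O9, and O9 has a second partner in C7. C7 is a stereocentre, drawn as one configuration, with four different groups on it: hydrogen, the ring, O9 and C4. C4 and C8 make up a terminal vinyl group, with C8 as its methylene end.

Counting bonds, C7-O9 is the new bond and C8-N6 is lost. C4-C8 rises to a double bond, and C7-C4 drops to a single bond.

A reaction energy is the difference between the reactant and the product, each at its lowest located minimum; only the level of the energy changes: the geometries are those of B3LYP-D3(BJ)/def2-SVP; the energies are electronic, in the gas phase. The reaction energy of this step is -11.5 kcal/mol at B3LYP-D3(BJ)/def2-SVP, -7.2 kcal/mol at B3LYP-D3(BJ)/def2-TZVP; that is a shift of +4.3 kcal/mol. Among the 33 steps counted for this class, the shift has a median of +3.7 kcal/mol, eight of ten from +2.6 kcal/mol to +4.3 kcal/mol; this step is among those counted and lies at the upper end of that span. With a further step of this class in hand, the reaction energy at B3LYP-D3(BJ)/def2-TZVP is estimated as the one at B3LYP-D3(BJ)/def2-SVP plus 3.7 kcal/mol, give or take 1.1 kcal/mol, as far as that span reaches from the median; it is the shift's spread that the margin measures: how near either level comes to the true value is another matter. For this step the rule yields -11.5 kcal/mol plus 3.7 kcal/mol, that is -7.8 kcal/mol, where B3LYP-D3(BJ)/def2-TZVP gives -7.2 kcal/mol; the difference, 0.6 kcal/mol, is inside the margin.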